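The forecaster saw two drawn structures, the list of bonds that change, and the name of the method and the medium. It saw no energy, no optimised geometry and no charge. On the reactant side stand `[Br-]` and `C[C@@H](Br)c1ccccc1`; with labels the whole change reads `[Br-:9].C[C@H:3](c1ccccc1)[Br:7]>>C[C@@H:3](c1ccccc1)[Br:9].[Br-:7]`. C3 bears a methyl group, a phenyl ring, a hydrogen atom and Br7. The bond Br9-C3 forms, the bond C3-Br7 breaks, and the stereodescriptor at C3 changes from one side to the other. For the names used below, partner A is `[Br-]`, which bears Br9, and partner B is `C[C@@H:3]([Br:7])c1ccccc1`, which bears C3 and Br7.

What would the transition state look like? The forecaster reasoned that the entering and the leaving atom are the same element and that the two sides should therefore be equal in energy. It concluded that the two partial bonds should be equal in length. From this the forecaster inferred that the transition state would be central.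

How long would the partial bonds be? The forecaster reasoned from an ordinary single bond between carbon and bromine and expected each partial bond to be stretched beyond it. It thought that conjugation with the phenyl ring and the second carbon substituent on C3 should move both bromine atoms somewhat further out. Both bonds were expected to have one and the same length.

How high would the barrier be? The forecaster argued that the methyl group should hamper the approach of the anion from the rear. It judged that the phenyl ring should count for more, since its pi system could stabilise the flattened carbon at the transition state. The forecaster assumed that bromide would remain a good nucleophile in a polar aprotic continuum, and it expected a barrier beneath that of a plain secondary alkyl halide.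

Now the geometry of the optimised saddle point. On the forming side it has Br9-C3 measuring 2.91 Å at the transition state, whereas the finished bond is given as Br9-C3 measuring 2.05 Å at the product end of the path. The blind forecast of 2.48 Å for Br9-C3 at the transition state was 0.43 Å too short.

The breaking bond starts with C3-Br7 measuring 2.05 Å at the reactant end of the path, and the saddle point shows C3-Br7 measuring 2.91 Å at the transition state. For this second distance, the forecast of 2.48 Å for C3-Br7 was 0.43 Å too short. The three reacting atoms enclose an angle Br9-C3-Br7 of 148° at the transition state.

How much bonding is left at these distances? A convention is needed here: charges are IAO charges and bond orders are Wiberg bond orders in the IAO basis, at B3LYP-D3(BJ)/ma-def2-SVP (with p functions on hydrogen). The analysis yields a Br9-C3 bond order of 0.21 at the transition state and a C3-Br7 bond order of 0.21. Counted as progress, Br9-C3 stands at 23% of its change in bond order, and C3-Br7 stands at 78% of its change in bond order. On average the two forming and breaking bonds stand at 50% of their change in bond order. On the position along the path, the blind forecast that the transition state would be central holds: the transition state is central.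

The energy remains. Its convention comes once: unless something else is named, an energy here is an electronic energy at ωB97M-V/def2-TZVP on geometries from B3LYP-D3(BJ)/ma-def2-SVP (with p functions on hydrogen) in a conductor-like polarizable continuum model of acetonitrile, and a barrier is counted from the separated molecules; the geometries were optimised in that medium too. The geometry level itself gives a barrier of 9.3 kcal/mol in electronic energy above the separated molecules at B3LYP-D3(BJ)/ma-def2-SVP (with p functions on hydrogen) in a conductor-like polarizable continuum model of acetonitrile. It can be split between the partners: the 0.0 kcal/mol of electronic energy to distort partner A, the 14.6 kcal/mol of electronic energy to distort partner B and the electronic interaction energy of -5.3 kcal/mol between them add up to the barrier of 9.3 kcal/mol in electronic energy above the separated molecules at B3LYP-D3(BJ)/ma-def2-SVP (with p functions on hydrogen) in a conductor-like polarizable continuum model of acetonitrile. The single-point energies lead to a barrier of 15.2 kcal/mol in electronic energy above the separated molecules at ωB97M-V/def2-TZVP//B3LYP-D3(BJ)/ma-def2-SVP (with p functions on hydrogen) in a conductor-like polarizable continuum model of acetonitrile. Against this value, the blind forecast of 14.0 kcal/mol for the barrier in electronic energy above the separated molecules at ωB97M-V/def2-TZVP//B3LYP-D3(BJ)/ma-def2-SVP (with p functions on hydrogen) in a conductor-like polarizable continuum model of acetonitrile was 1.2 kcal/mol too low, which counts as a hit.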